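`FC(F)(F)C[C:7](=[O+:5][O-:2])[CH2:1]C(F)(F)F`

A trifluoromethyl group sits on C1, next to the reacting carbon C7, and C1 also carries H1 and one further hydrogen. C7 bears C1, O5 and a trifluoroethyl group. The reaction as drawn is `FC(F)(F)C[C:7](=[O+:5][O-:2])[CH2:1]C(F)(F)F>>FC(F)(F)C/[C:7]([O:5][OH:2])=[CH:1]\C(F)(F)F`.

As drawn, from left to right, this step is a 1,4-shift of a hydrogen from the syn alkyl group of a carbonyl oxide to its end oxygen.

What are the reacting atoms in the reactant? C7 is double-bonded to O5, which bears a formal positive charge. O2 is bound to O5 alone and bears a formal negative charge. C1 is bound to C7 by a single bond.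

Which bonds change? H1 passes from C1 to O2: H1-C1 breaks and H1-O2 forms. C1-C7 rises to a double bond, and C7-O5 drops to a single bond.

What is new in the product? C7 now bears a hydroperoxy group, with the former H1 on O2, and C1 bears one hydrogen beside its trifluoromethyl group. Neither oxygen carries a formal charge.

The geometries come from B3LYP-D3(BJ)/def2-SVP; the barriers, electronic energies in the gas phase, count from the reactant at its lowest located minimum. -1.2 kcal/mol: by so much this step's barrier moves from M06-2X/def2-TZVP, 14.4 kcal/mol, to ωB97M-V/def2-TZVP, 13.2 kcal/mol. In its class 63 steps are computed alike, median move -1.0 kcal/mol; between -1.2 kcal/mol and -0.7 kcal/mol fall eight of ten moves: this step lies at the lower edge of that span. The class's median added to the barrier at M06-2X/def2-TZVP estimates the barrier at ωB97M-V/def2-TZVP for a next step computed alike, 0.3 kcal/mol being the allowance: eight of ten or more of the counted steps lay inside. With no median added, this step's two barriers, 14.4 kcal/mol and 13.2 kcal/mol, are 1.2 kcal/mol apart; once the median is added the distance is 0.2 kcal/mol (the sum: 13.4 kcal/mol): within the allowance. The 63 steps counted include this step.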